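What could the forecaster see, and what not? The forecaster could see the structures and the bonds that change, and it could see no number from the calculation. The reaction as drawn is `O=[C:8]=[C:9](Cl)Cl.Cl[C:7]#[CH:1]>>O=[C:8]1[C:9](Cl)(Cl)[CH:1]=[C:7]1Cl`. As drawn, from left to right, this step is a [2+2] cycloaddition of a ketene with an alkyne to a cyclobutenone. Partner A is `O=[C:8]=[C:9](Cl)Cl`, which bears C8 and C9, and partner B is `[CH:1]#[C:7]Cl`, which bears C1 and C7. What can be read off the drawing? In partner A, C8 carries the oxygen and C9 carries two chlorines. In partner B, C7 carries a chlorine and C1 carries a hydrogen. Two new bonds must form, C9-C1 and C8-C7. In the same step C9-C8 drops to a single bond, and C7-C1 is drawn triple on the left and double on the right. The drawn product holds a four-membered ring.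

The first thing to know is how high the climb to the saddle point is. The forecaster reasoned that the two chlorines on C9 would make partner A a much more eager electrophile. It expected partner B to be a poor nucleophile, and it thought the chlorine on C7 would dampen the triple bond further. The forecaster concluded that the encounter would be slow to happen. From that balance the forecaster judged the height of the barrier.

The second thing to know is the shape of the saddle point. The forecaster reasoned that C8 would approach C7 first, and it expected that bond to be partly formed at the saddle point. It thought the two chlorines on C9 would keep that carbon distant, and it expected C9-C1 to be still a nonbonded contact. The forecaster concluded that a saddle point with one bond partly formed and the other barely begun would be early.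

What does the calculation say to each of these? A convention comes before any figure: energies are given in electronic energy at PBE0-D3(BJ)/def2-SVP//B3LYP-D3(BJ)/def2-SVP in the gas phase, unless something else is named, and a barrier is counted from the separated molecules. How high is the climb? The geometry's own functional has a 16.8 kcal/mol barrier in electronic energy above the separated molecules at B3LYP-D3(BJ)/def2-SVP in the gas phase. The figure used from here on is a 14.8 kcal/mol barrier in electronic energy above the separated molecules at PBE0-D3(BJ)/def2-SVP//B3LYP-D3(BJ)/def2-SVP in the gas phase. The blind forecast of 22.0 kcal/mol for the barrier in electronic energy above the separated molecules at PBE0-D3(BJ)/def2-SVP//B3LYP-D3(BJ)/def2-SVP in the gas phase lies 7.2 kcal/mol over the calculated value. And the step as a whole? It comes to a -70.6 kcal/mol reaction energy in electronic energy between the separate, relaxed molecules of the two sides at PBE0-D3(BJ)/def2-SVP//B3LYP-D3(BJ)/def2-SVP in the gas phase.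

What does the climb pay for? The electronic distortion energy of partner B at B3LYP-D3(BJ)/def2-SVP in the gas phase, 6.5 kcal/mol, is smaller than that of partner A, 23.1 kcal/mol. Against these costs stands an electronic interaction energy of -12.8 kcal/mol between the two distorted partners at the transition state at B3LYP-D3(BJ)/def2-SVP in the gas phase.

Where must the new bonds end up? The path closes with C9-C1 at 1.51 Å at the product end of the path and C8-C7 at 1.50 Å. And where do they stand at the saddle point? The optimised structure has C8-C7 at 1.83 Å at the transition state. The forecast of 2.05 Å for C8-C7 is 0.22 Å longer than the calculated value. The other new bond comes next, with C9-C1 at 2.84 Å. The forecast of 2.75 Å for C9-C1 is 0.09 Å shorter than the calculated value and counts as a hit.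

Lengths alone leave open how much bonding is present, and two further quantities are needed. The bond orders are of Wiberg's kind, in the IAO basis and the charges are IAO charges, at B3LYP-D3(BJ)/def2-SVP. Which way has charge moved by the saddle point? Partner A has taken up 0.19 e of charge at the transition state, and partner B has given up 0.19 e of charge at the transition state. What of the two bonds that are drawn with a change of multiplicity? The saddle point carries a C9-C8 bond order of 1.42 at the transition state and a C7-C1 bond order of 2.32. The new bonds stand at a C8-C7 bond order of 0.45 and a C9-C1 bond order of 0.12. Is there an intermediate on the way? The path runs in two stages through a single transition state, with no minimum between them. How far along is each new bond? C8-C7 has covered 45% of the way to its product bond order at the transition state, and C9-C1 has covered 12% of the way to its product bond order. The two forming bonds have made 29% of their change in bond order on average. The blind forecast that the transition state would be early holds: this is an early transition state. This step's reaction energy is better taken from ωB97M-V/def2-TZVP, which on the same geometries gives -59.9 kcal/mol. ωB97M-V/def2-TZVP also gives this step a barrier of 23.0 kcal/mol, though it may overshoot there.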